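Let us begin with what the board shows. The methyl member is drawn as `COC(=O)C[N:4]=[N+:1]=[N-:2].C/[CH:6]=[CH:3]/C>>COC(=O)C[N:4]1[N:1]=[N:2][C@H:3](C)[C@H:6]1C`. The azide `COC(=O)C[N:4]=[N+:1]=[N-:2]` carries a methylene with the ester group on N4, with N1 in the middle of the chain and N2 at its end. The alkene `C/[CH:6]=[CH:3]/C` has a methyl group on C6 and another on C3. In the methoxy member the azide is the same and the alkene is `C/[CH:3]=[CH:6]/OC`: C3 keeps its methyl group, and C6 carries a methoxy group. N4-C6 forms, N2-C3 forms, and a ring of five atoms closes through N4, N1, N2, C3 and C6. The one change sits directly on C6, an atom that gains a bond.

What should a methoxy group do there? The forecaster reasoned that the alkene's filled orbital would donate into the azide's empty orbital. It thought that a methoxy group would raise that filled orbital much more than a methyl group would. The forecaster expected oxygen lone pairs to stabilize cationic character developing at C6. It also expected some conjugation in the enol ether to be lost, and it judged that loss to be outweighed by the electronic gain. The forecaster concluded that the methoxy member would have the lower barrier, and it guessed a size for the gap.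

Our convention comes in here: energies are given in electronic energy at ωB97M-V/def2-TZVP//B3LYP-D3(BJ)/def2-SVP in the gas phase and a barrier is counted from the separated molecules, unless something else is named. On the ordering of the two members, the blind forecast that the methoxy member would have the lower barrier holds: the barrier in electronic energy above the separated molecules at ωB97M-V/def2-TZVP//B3LYP-D3(BJ)/def2-SVP in the gas phase for the methyl member, 20.3 kcal/mol, is higher than that for the methoxy member, 18.5 kcal/mol. As for the size of the gap, the blind forecast of 3.0 kcal/mol for the gap by which the methoxy member would lie below the other, both barriers taken in electronic energy above the separated molecules at ωB97M-V/def2-TZVP//B3LYP-D3(BJ)/def2-SVP in the gas phase, came out 1.2 kcal/mol too large, which counts as a hit. With methoxy in place of methyl on C6, the barrier in electronic energy above the separated molecules at ωB97M-V/def2-TZVP//B3LYP-D3(BJ)/def2-SVP in the gas phase of the methoxy member lies 1.8 kcal/mol below that of the methyl member.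

Now we turn to the two transition states, and bond orders are Wiberg bond orders in the IAO basis, at B3LYP-D3(BJ)/def2-SVP. We stay with the changed carbon and ask how N4-C6 stands. In the calculation, N4-C6 has made 31% of its change in bond order at the transition state of the methyl member, and N4-C6 has made 26% of its change in bond order at the transition state of the methoxy member. The other bond, N2-C3, closes on C3, the carbon with a methyl group in both members. At the transition state of the methoxy member, N2-C3 is further along than N4-C6. The two members are about the same in the mean share of their change in bond order that the two forming bonds have made and the share of its change in bond order that N2-C3 has made, all at the transition state.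

How evenly do the two bonds change? The synchronicity at the transition state of the methyl member, 0.92, is larger than that at the transition state of the methoxy member, 0.77. And where on the path do these saddle points stand? The transition state is early in both members.

The step ends at the rings `COC(=O)CN1N=N[C@H](C)[C@H]1C` and `COC(=O)CN1N=N[C@H](C)[C@H]1OC`. For that end of the path, the reaction energy in electronic energy between the separate, relaxed molecules of the two sides at ωB97M-V/def2-TZVP//B3LYP-D3(BJ)/def2-SVP in the gas phase for the methyl member, -34.1 kcal/mol, and that for the methoxy member, -34.8 kcal/mol, are about the same. One more line for the board, from the energies at the geometry's own functional: the barrier in electronic energy above the separated molecules at B3LYP-D3(BJ)/def2-SVP in the gas phase for the methyl member, 13.7 kcal/mol, is higher than that for the methoxy member, 11.3 kcal/mol.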